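In `CO[c:4]1[cH:6][cH:8]o[cH:3]1.C/[N:7]=[CH:9]/c1ccoc1>>CO[C:4]1=[CH:6][C@@H:8]2O[C@H:3]1[N:7](C)[C@@H:9]2c1ccoc1`, the furan on the left carries its methoxy group on C4, and C4 stands next to C3, one of the two ring carbons bonded to the ring oxygen; the other is C8. The imine carries a methyl group on N7 and a second furan ring on C9. Two bonds form, C8-C9 and C3-N7, and in the product the ring oxygen bridges C3 and C8. C6-C4 rises to a double bond, and each of C8-C6, C4-C3 and C9-N7 drops to a single bond. As drawn, from left to right, this step is a hetero-Diels-Alder reaction of a diene with a heterodienophile.

The calculation locates an endo saddle point for this step, and there the reacting atoms form a ring of six atoms. The saddle point and the minima on both sides were optimised at B3LYP-D3(BJ)/def2-SVP; every other level below is a single point on those geometries. How high is the barrier to forming C8-C9 and C3-N7? How far does that number differ from one level to the next? Unless something else is named, an energy here is an electronic energy at B3LYP-D3(BJ)/def2-SVP in the gas phase and a barrier is counted from the separated molecules.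

The shifts come first, one functional after another. Set against B3LYP-D3(BJ)/def2-SVP, PBE0-D3(BJ)/def2-TZVP//B3LYP-D3(BJ)/def2-SVP moves the barrier, counted from the separated molecules, by 0.4 kcal/mol: the two values count as about the same; both barriers are in electronic energy in the gas phase. Set against B3LYP-D3(BJ)/def2-SVP, ωB97M-V/def2-TZVP//B3LYP-D3(BJ)/def2-SVP raises the barrier, counted from the separated molecules, by 3.4 kcal/mol; both barriers are in electronic energy in the gas phase. Two levels remain, with one functional and two basis sets. Set against B3LYP-D3(BJ)/def2-SVP, ωB97X-D/6-311+G(d,p)//B3LYP-D3(BJ)/def2-SVP raises the barrier, counted from the separated molecules, by 3.8 kcal/mol; both barriers are in electronic energy in the gas phase. Set against B3LYP-D3(BJ)/def2-SVP, ωB97X-D/def2-SVP//B3LYP-D3(BJ)/def2-SVP raises the barrier, counted from the separated molecules, by 1.7 kcal/mol; both barriers are in electronic energy in the gas phase.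

Now the barriers themselves, in the same order of levels. In the calculation, on the geometries optimised at B3LYP-D3(BJ)/def2-SVP, the saddle point's and those of the minima on both sides, the barrier in electronic energy above the separated molecules in the gas phase comes to 25.2 kcal/mol at B3LYP-D3(BJ)/def2-SVP, 25.6 kcal/mol at PBE0-D3(BJ)/def2-TZVP, 28.6 kcal/mol at ωB97M-V/def2-TZVP, 29.0 kcal/mol at ωB97X-D/6-311+G(d,p) and 26.9 kcal/mol at ωB97X-D/def2-SVP.

What does the whole step come to at each level? The calculation arrives at a -2.1 kcal/mol reaction energy at B3LYP-D3(BJ)/def2-SVP in the gas phase, in electronic energy, between the separate, relaxed molecules of the two sides. Next in the same order stand a -6.9 kcal/mol reaction energy at PBE0-D3(BJ)/def2-TZVP//B3LYP-D3(BJ)/def2-SVP in the gas phase, in electronic energy, between the separate, relaxed molecules of the two sides and a -7.2 kcal/mol reaction energy at ωB97M-V/def2-TZVP//B3LYP-D3(BJ)/def2-SVP in the gas phase, in electronic energy, between the separate, relaxed molecules of the two sides. The two remaining levels give a -6.8 kcal/mol reaction energy at ωB97X-D/6-311+G(d,p)//B3LYP-D3(BJ)/def2-SVP in the gas phase, in electronic energy, between the separate, relaxed molecules of the two sides and a -9.2 kcal/mol reaction energy at ωB97X-D/def2-SVP//B3LYP-D3(BJ)/def2-SVP in the gas phase, in electronic energy, between the separate, relaxed molecules of the two sides.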